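The bonds that have to be broken in `CO[C:5]1=[C:9](OC(C)C)[CH2:8][S:1](=O)(=O)[CH2:4]1>>CO[C:5]([C:9](OC(C)C)=[CH2:8])=[CH2:4].O=[S:1]=O` are C8-S1 and C4-S1, and no pair of atoms that stands apart on the left is joined on the right. The reactant `CO[C:5]1=[C:9](OC(C)C)[CH2:8][S:1](=O)(=O)[CH2:4]1` is a five-membered ring of S1, C4, C5, C9 and C8. S1 bears two oxygens, C4 and C8 are methylene groups, and the ring double bond lies between C5 and C9. C5 carries a methoxy group and C9 an isopropoxy group, so the two carbon-sulfur bonds are distinct bonds in this molecule. As drawn, from left to right, this step is a cheletropic loss of sulfur dioxide from a 3-sulfolene to a diene. On the way to the right-hand side, C8-C9 rises to a double bond, C5-C4 rises to a double bond, and C9-C5 drops to a single bond. What leaves the ring is S1 with its two oxygens, `O=S=O`, and what stays is the open chain `C=C(OC)C(=C)OC(C)C`.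

The saddle point and the minima on both sides were optimised at B3LYP-D3(BJ)/def2-SVP, in gas phase. That level alone supplied the structures; each other level named below is a single point on them. Two questions are open for this case. How high is the barrier at each level? And how far apart do the two sides of the reaction lie at each? Energies are given in electronic energy at B3LYP-D3(BJ)/def2-SVP in the gas phase and a barrier is counted from the reactant at its lowest located minimum, unless something else is named.

The calculation that located the saddle point gives a barrier that comes to 18.1 kcal/mol in electronic energy above the reactant at its lowest located minimum at B3LYP-D3(BJ)/def2-SVP in the gas phase. For the two sides of the reaction, the same calculation yields a 2.4 kcal/mol reaction energy in electronic energy between the separate, relaxed molecules of the two sides at B3LYP-D3(BJ)/def2-SVP in the gas phase.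

The single points come next, with M06-2X/6-31G(d) taken up first. On the structures already in hand, this single point yields a barrier that comes to 27.7 kcal/mol in electronic energy above the reactant at its lowest located minimum at M06-2X/6-31G(d)//B3LYP-D3(BJ)/def2-SVP in the gas phase. For the two sides of the reaction, it returns a 9.5 kcal/mol reaction energy in electronic energy between the separate, relaxed molecules of the two sides at M06-2X/6-31G(d)//B3LYP-D3(BJ)/def2-SVP in the gas phase. The shift in the barrier can now be stated. From B3LYP-D3(BJ)/def2-SVP to M06-2X/6-31G(d)//B3LYP-D3(BJ)/def2-SVP the barrier, counted from the reactant at its lowest located minimum, rises by 9.6 kcal/mol; both barriers are in electronic energy in the gas phase.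

The remaining single point uses ωB97X-D/6-311+G(d,p). On those structures, this calculation arrives at a barrier that comes to 27.5 kcal/mol in electronic energy above the reactant at its lowest located minimum at ωB97X-D/6-311+G(d,p)//B3LYP-D3(BJ)/def2-SVP in the gas phase. Its value for the two sides of the reaction is a 6.7 kcal/mol reaction energy in electronic energy between the separate, relaxed molecules of the two sides at ωB97X-D/6-311+G(d,p)//B3LYP-D3(BJ)/def2-SVP in the gas phase. What is shown here is confined to this saddle point and these three levels. From B3LYP-D3(BJ)/def2-SVP to ωB97X-D/6-311+G(d,p)//B3LYP-D3(BJ)/def2-SVP the barrier, counted from the reactant at its lowest located minimum, rises by 9.4 kcal/mol; both barriers are in electronic energy in the gas phase.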